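Student: In this rearrangement, does the charge of the ether oxygen between the two alkene ends change at all?

Tutor: Here is the reaction as drawn: `CN(C)[C:6]([O:5][C@@H:9](C)[CH:8]=[CH2:1])=[CH2:2]>>CN(C)[C:6](=[O:5])[CH2:2][CH2:1]/[CH:8]=[CH:9]\C`. Which atom's charge changes most on the way to the transition state: that of the ether oxygen, or that of a carbon of the vinyl group?

The reactant `CN(C)[C:6]([O:5][C@@H:9](C)[CH:8]=[CH2:1])=[CH2:2]` is an allyl ether whose oxygen also holds an alkene carbon bearing a dimethylamino group. The product `CN(C)[C:6](=[O:5])[CH2:2][CH2:1]/[CH:8]=[CH:9]\C` is a dimethylamide with an alkene in its chain. C2-C1 forms and O5-C9 breaks, and the reacting atoms close a ring of six in a boat shape.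

Atom by atom, the IAO charge, at B3LYP-D3(BJ)/def2-SVP, in e at the reactant end of the path, then at the transition state, then at the product end: C2 -0.42, -0.40, -0.28; C6 0.29, 0.34, 0.41; O5 -0.37, -0.47, -0.50; C9 0.10, 0.04, -0.11; C8 -0.14, -0.20, -0.16; C1 -0.29, -0.22, -0.24.

O5 is the ether oxygen of the drawing, bonded to C6 on one side and to the methyl-bearing C9 on the other, and on the way to the transition state O5 has become more negative by 0.10 e: the largest such shift among the labelled atoms. By the transition state about half of the shift in charge on the labelled atoms has taken place.

Once more in the order reactant end of the path, transition state, product end, the bonds that change have these Wiberg orders (IAO basis, at B3LYP-D3(BJ)/def2-SVP): C2-C1 0.00, 0.27, 0.99; O5-C9 0.92, 0.43, 0.00; C6-O5 1.01, 1.29, 1.68; C9-C8 1.00, 1.31, 1.92; C2-C6 1.77, 1.43, 0.97; C8-C1 1.98, 1.59, 1.02.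

O5-C9 joins the oxygen to the allyl part, and C2-C1 joins the two methylene ends of the alkenes. In the calculation, of the bonds that form or break, O5-C9, which breaks, has come furthest at the transition state, 53% of its change in bond order, and C2-C1, which forms, least, 27%.

In the drawn product O5 is the carbonyl oxygen of the amide, bonded to C6 alone. Reactant end of the path, transition state, product end: in that order, the sum of the Wiberg orders of the changing bonds that end at one atom: O5 (O5-C9 and C6-O5): 1.93, 1.72, 1.68, the transition state's neither the lowest nor the highest of the three by as much as 0.10.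

For the passage of the allyl ether through the boat ring, the computed result is a barrier in electronic energy above the reactant at its lowest located minimum at ωB97M-V/def2-TZVP//B3LYP-D3(BJ)/def2-SVP in the gas phase that comes to 27.8 kcal/mol.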